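Look at `CN1[CH2:3][CH:9]=[C:1](c2ccccc2F)[CH2:6]1>>Cn1[cH:3][cH:9][c:1](-c2ccccc2F)[cH:6]1.[H][H]`: which bonds have to be made and which have to be broken? H3-H6 has to form, and H3-C3 and C6-H6 have to break. That makes one new bond and two lost ones, and the remaining changes lie in the bond orders of the ring.

Read the left side with me. You have a five-membered ring with one nitrogen, and that nitrogen carries a methyl group. C3 and C6 are the two ring carbons bonded to the nitrogen, and each bears two hydrogens as drawn. C3 is also bonded to C9, and C6 to C1. C9 and C1 are joined by the one double bond of the ring, and C1 carries the aryl ring, which has a fluorine on the carbon next to its point of attachment.

Where do the two atoms of the new hydrogen molecule come from? One comes from C3 and one from C6, so each of these carbons keeps a single hydrogen on the right side. Now count the bonds at C3. It has lost a bond to hydrogen and needs another in its place, and C3-C9 rises to a double bond. C6 is in the same position, and C1-C6 rises to a double bond. What about C9 and C1? Carbon stays at four bonds, so C9-C1 drops to a single bond.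

What ring do you have on the right? It still has five atoms, now with two double bonds and the nitrogen between C3 and C6: a pyrrole, with the methyl group on nitrogen and the aryl ring on C1. No bond to the methyl group or to the aryl ring changes, and all six bond changes belong to the same step, with one saddle point.

How high is that saddle point?

Energies are electronic, at B3LYP-D3(BJ)/def2-SVP; the barrier is counted from the minimum at the reactant end of the path; each number in a solvent rests on single points at the gas-phase geometries and is set against the gas phase; 0.5 kcal/mol or less counts as about the same. For this step the calculation gives a barrier of 45.0 kcal/mol in the gas phase. For acetonitrile, the conductor-like model lowers the barrier by 1.1 kcal/mol; SMD lowers it by 0.9 kcal/mol. For toluene, the conductor-like model lowers the barrier by 0.6 kcal/mol; SMD lowers it by 0.2 kcal/mol: the second counts as about the same as in the gas phase. Between the two solvents in the conductor-like model the barrier differs by 0.5 kcal/mol, which counts as about the same. By charge is meant the IAO charge. The named atoms are the ring carbons C1, C3, C6 and C9 and the two departing hydrogens H3 and H6, and at them H3-C3 and C6-H6 break, H3-H6 forms, C3-C9 and C1-C6 rise to double bonds and C9-C1 drops to a single bond. The named atoms bear 0.19 e less charge, whatever its sign, at the transition state than at the reactant end of the path. Take 100 steps computed alike whose named atoms bear over 0.10 e less charge, signs aside, at the transition state: acetonitrile in the conductor-like model lowers the barrier in 31 of them, leaves it about the same in 36 and raises it in 33; this step is among the 31 with the lower barrier; in SMD acetonitrile lowers this step's barrier.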